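Student: In this rearrangement a whole carbon group seems to hop from one carbon to its neighbour. How do I follow that along the path, and how high is the climb?

Tutor: Let us begin at the reactant end, with every bond still as drawn. The reactant is `[H]/N=[C:8](/O)[C:6](=[C:4](N)N)[NH2:2]`. Read it slowly. C8 is the carbon that carries the hydroxyl group and the imine nitrogen. It is attached to C6. C6 in turn bears the amino nitrogen N2 and is drawn with a double bond to C4, and C4 carries two amino groups of its own. C8 and C4 are both neighbours of C6, with no bond drawn between them.

Now the product, `[H]/N=[C:8](/O)[C:4](N)(N)[C-:6]=[NH2+:2]`. Here C8 sits on C4, which keeps its two amino groups and so has four single bonds. C6 has only two neighbours left, C4 and N2, and is drawn with a negative formal charge, while N2 is drawn positive.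

From the two drawings the list of changes can be read. C8-C4 forms. C8-C6 breaks. C6-C4 drops to a single bond, and C6-N2 rises to a double bond. The three carbons C8, C6 and C4 make up a ring of three atoms at the transition state, with C8 as the migrating corner.

That leaves the open questions. How high is the barrier? Where on the path does the transition state lie? And what do the two bonds of C8 look like as the group passes across?

Two conventions are needed for the walk. For the energies, barriers are counted from the minimum at the reactant end of the path; unless something else is named they are given in electronic energy, in the gas phase, at B3LYP-D3(BJ)/def2-SVP. For the bonds, bond orders are Wiberg bond orders in the IAO basis.

Look at C8 and its two partners at a point in the opening part of the stretch: 24% into the stretch of the path in which the bonds change, the electronic energy at B3LYP-D3(BJ)/def2-SVP in the gas phase stands at 40.7 kcal/mol above the minimum at the reactant end of the path; C8-C4 is 2.20 Å long (bond order 0.06), C8-C6 is 1.50 Å long (1.02).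

Next, keep your eye on the same two distances and ask where each bond reaches the middle of its own change. The calculation gives that C8-C6 reaches half of its change at 65% of the stretch of the path in which the bonds change, and that C8-C4 reaches half of its change at 69% of that stretch.

Where is the top? In the calculation the transition state lies at 72% of that stretch, and judged by how far the bond changes have come, the transition state is central. As for the shape of the whole route, the path has a single stage.

How high is that top? The calculation gives a barrier of 71.6 kcal/mol in electronic energy above the minimum at the reactant end of the path at B3LYP-D3(BJ)/def2-SVP in the gas phase. With the energy taken again on the same geometries, it gives a barrier of 68.4 kcal/mol in electronic energy above the minimum at the reactant end of the path at ωB97M-V/def2-TZVP//B3LYP-D3(BJ)/def2-SVP in the gas phase.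

Finally, look at the three-membered ring just beyond the top, with C8 between its two partners: 75% into the stretch of the path in which the bonds change, the electronic energy at B3LYP-D3(BJ)/def2-SVP in the gas phase stands at 71.3 kcal/mol above the minimum at the reactant end of the path; C8-C4 is 1.81 Å long (bond order 0.55), C8-C6 is 1.95 Å long (0.36).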